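I look at the drawing first: `C/[N:7]=[N+:2](\C)[N-:9]C.[CH:4]#[CH:1]>>C[N:7]1[N:2](C)[N:9](C)[CH:1]=[CH:4]1`. Each of N7, N2 and N9 carries one methyl group. C4 and C1 carry only hydrogen. N2 bears the positive charge and N9 the negative one.

As drawn, from left to right, this step is a 1,3-dipolar cycloaddition of an azimine to an alkyne.

I read the changes off the drawing. N7-C4 forms. N9-C1 forms. C4-C1 goes from triple to double, and N7-N2 from double to single. The product is a ring of five atoms, three nitrogens and two carbons.

How high should the climb be? The forecaster reasoned that the chain of three nitrogens was weakly bound. It expected a small frontier gap to acetylene. It thought the dipole would bend easily. It assumed that bare acetylene would give no extra lowering. The methyl groups should splay outward during the approach.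

What about the overall step? The forecaster reasoned that two strong sigma bonds would replace a weak nitrogen-nitrogen pi bond and one carbon-carbon pi bond. It expected repulsion among the three adjacent nitrogens to take back part of the gain. It judged that the unstable azimine should still make the step strongly favourable.

Now I need numbers. Energies are given in electronic energy at ωB97M-V/def2-TZVP//B3LYP-D3(BJ)/def2-SVP in the gas phase, unless something else is named, and a barrier is counted from the separated molecules. The calculation gives a barrier of 18.8 kcal/mol in electronic energy above the separated molecules at ωB97M-V/def2-TZVP//B3LYP-D3(BJ)/def2-SVP in the gas phase. The blind forecast of 11.0 kcal/mol for the barrier in electronic energy above the separated molecules at ωB97M-V/def2-TZVP//B3LYP-D3(BJ)/def2-SVP in the gas phase came out 7.8 kcal/mol too low.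

I go through the kinds of energy one at a time. Zero-point energy is the vibrational energy that a molecule keeps even at absolute zero. With that term I get a barrier of 20.0 kcal/mol in electronic energy with zero-point energy above the separated molecules at ωB97M-V/def2-TZVP//B3LYP-D3(BJ)/def2-SVP in the gas phase.

Enthalpy is next, and I find a barrier of 19.1 kcal/mol in enthalpy above the separated molecules at ωB97M-V/def2-TZVP//B3LYP-D3(BJ)/def2-SVP in the gas phase.

Then I reach free energy, with a barrier of 30.2 kcal/mol in free energy (harmonic, 1 atm) above the separated molecules at ωB97M-V/def2-TZVP//B3LYP-D3(BJ)/def2-SVP in the gas phase. I treat the low modes separately, switch the standard state and land on a barrier of 28.3 kcal/mol in free energy (low modes after Grimme, 1 M) above the separated molecules at ωB97M-V/def2-TZVP//B3LYP-D3(BJ)/def2-SVP in the gas phase.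

Now I hold the structures still and swap the method. Keeping the structures of the saddle point and of the minima on both sides as B3LYP-D3(BJ)/def2-SVP gave them, the barrier in electronic energy above the separated molecules in the gas phase is 14.6 kcal/mol at B3LYP-D3(BJ)/def2-SVP, 13.5 kcal/mol at B3LYP-D3(BJ)/6-31G(d), 18.8 kcal/mol at M06-2X/def2-TZVP, 17.3 kcal/mol at ωB97X-D/def2-SVP and 18.8 kcal/mol at ωB97M-V/def2-TZVP.

The continuum models come last. Going from the gas phase to a conductor-like polarizable continuum model of acetonitrile at B3LYP-D3(BJ)/def2-SVP, in electronic energy, raises the barrier, counted from the separated molecules, by 3.5 kcal/mol. I check the other solvent too. Going from the gas phase to a conductor-like polarizable continuum model of toluene at B3LYP-D3(BJ)/def2-SVP, in electronic energy, raises the barrier, counted from the separated molecules, by 2.0 kcal/mol.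

Where does the step lead? The path ends on a reaction energy in electronic energy between the minima at the two ends of the path at ωB97M-V/def2-TZVP//B3LYP-D3(BJ)/def2-SVP in the gas phase that comes to -43.9 kcal/mol. The blind forecast of -55.0 kcal/mol for the reaction energy in electronic energy between the separate, relaxed molecules of the two sides at ωB97M-V/def2-TZVP//B3LYP-D3(BJ)/def2-SVP in the gas phase came out 1.1 kcal/mol too low, which counts as a hit.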